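Notes on two reactions, trifluoromethyl member then 2-thienyl member: `FC(F)(F)[C:4]#[CH:2].Cl[B:3](Cl)[Cl:1]>>FC(F)(F)/[C:4](=[CH:2]/[Cl:1])[B:3](Cl)Cl` and `c1csc([C:4]#[CH:2])c1.Cl[B:3](Cl)[Cl:1]>>Cl[B:3](Cl)/[C:4](c1cccs1)=[CH:2]\[Cl:1]`.

One class holds both reactions shown: taken from left to right as drawn, either one is a haloboration of an alkyne, boron and the halogen adding to one side over four centres.

Same in both: the left-hand side pairs boron trichloride, where B3 and Cl1 are bonded, with a terminal alkyne. C2 is the alkyne carbon carrying hydrogen, and C4 is the alkyne carbon carrying the group. The right-hand side is a single molecule, an alkene with a dichloroboryl group on C4 and chlorine on C2. Two bonds are new there: C4-B3 forms and C2-Cl1 forms. B3-Cl1 breaks. C4-C2 drops from a triple bond to a double bond, and both products are drawn with B3 and Cl1 cis across it.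

One group is changed. The trifluoromethyl member has a carbon with three fluorines at that position. The 2-thienyl member has a five-membered ring with one sulfur atom, attached through the ring carbon next to sulfur. On the left-hand side of each reaction the group sits directly on C4, an atom whose bonds change. On the right-hand side it is still on C4, now beside the new C4-B3 bond and next to C2.

One definition serves both members: right-hand side less left-hand side, taken between the separate, relaxed molecules of the two sides; the reaction energies compared are electronic ones, for the gas phase; two reaction energies within 1.0 kcal/mol of each other are too close to call; otherwise the more negative one is named as the lower; the structures of reactants and products were optimised once, at B3LYP-D3(BJ)/def2-SVP, and both levels use them.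

The trifluoromethyl member has a reaction energy of -19.7 kcal/mol at B3LYP/def2-SVP, the 2-thienyl member one of -11.1 kcal/mol, so that the trifluoromethyl member lies 8.6 kcal/mol lower.

For the reaction energy at B3LYP-D3(BJ)/def2-SVP the calculation returns -25.7 kcal/mol for the trifluoromethyl member and -18.8 kcal/mol for the 2-thienyl member, so that the trifluoromethyl member lies 6.9 kcal/mol lower.

The difference, the 2-thienyl member's reaction energy less the trifluoromethyl member's, is itself a reaction energy: that of a formal exchange, the 2-thienyl member's reaction run forwards and the trifluoromethyl member's run backwards.

On going from B3LYP/def2-SVP to B3LYP-D3(BJ)/def2-SVP the reaction energy of the trifluoromethyl member shifts by -6.0 kcal/mol, the one of the 2-thienyl member by -7.7 kcal/mol; with its sign, the difference is +8.6 kcal/mol before and +6.9 kcal/mol after the change, 1.7 kcal/mol apart.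

Within the class (52 counted pairs from 61 reactions), this change of level shifts a reaction energy by 7.7 kcal/mol and the difference within a pair by 0.5 kcal/mol, median sizes; in eight pairs out of ten the difference changes by at most 1.5 kcal/mol; for the 28 pairs that can be ranked at B3LYP/def2-SVP, the ranking at B3LYP-D3(BJ)/def2-SVP is the same in 24, reversed in none and too close to call in 4; the pairs counted for the class include this pair.

For a pair of the class that was not counted, the difference at B3LYP/def2-SVP serves as the estimate at B3LYP-D3(BJ)/def2-SVP, to within 1.5 kcal/mol eight times out of ten; the lower member stays the lower in 24 of 28 pairs that can be ranked; for a single reaction energy the median shift is 7.7 kcal/mol: at least twice a difference's 0.5 kcal/mol; agreement between the two settings is counted; the accuracy of either level is a separate matter.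

Carried over unchanged, this pair's difference would be off by 1.7 kcal/mol, outside the 1.5 kcal/mol allowed; the ranking is the same both times: the trifluoromethyl member lies lower at B3LYP/def2-SVP and at B3LYP-D3(BJ)/def2-SVP.

How often such an estimate holds was counted on some computed cases of the class; for further cases it may hold less often.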